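`[CH2:4]=[S+:6][O-:3].O=C/[CH:2]=[CH:1]/c1ccco1`

Two bonds to make: C4-C1 and O3-C2, in `[CH2:4]=[S+:6][O-:3].O=C/[CH:2]=[CH:1]/c1ccco1>>O=C[C@@H:2]1[O:3][S:6][CH2:4][C@H:1]1c1ccco1`. As drawn, from left to right, this step is a 1,3-dipolar cycloaddition of a sulfine (a thiocarbonyl oxide) to an alkene.

The sulfine `[CH2:4]=[S+:6][O-:3]` has a methylene end at C4, doubly bonded to S6. S6 carries the positive formal charge and is also bonded to O3, which carries the negative one. The partner `O=C/[CH:2]=[CH:1]/c1ccco1` is an unsaturated aldehyde. Its C1-C2 double bond is drawn trans, with a formyl group on C2 and a furan ring on C1, joined through the ring carbon next to the furan oxygen. C1 and C2 each have one hydrogen. The new C4-C1 bond joins the methylene end of the sulfine to the furan-bearing carbon, and the new O3-C2 bond joins the sulfine oxygen to the formyl-bearing carbon. C4-S6 drops to a single bond, and C1-C2 drops to a single bond. The product `O=C[C@@H:2]1[O:3][S:6][CH2:4][C@H:1]1c1ccco1` is one neutral molecule built on a saturated five-membered ring, in the order C1, C2, O3, S6, C4, with oxygen and sulfur as neighbours. S6 and O3 have no formal charges in it. C1 and C2 are stereocentres, each drawn with a defined configuration.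

All energies are electronic energies in the gas phase; a reaction energy is the difference between the separate, relaxed molecules of the two sides; both levels are run on one set of geometries, from B3LYP-D3(BJ)/def2-SVP. This step's reaction energy is -35.2 kcal/mol at B3LYP-D3(BJ)/def2-SVP and -29.0 kcal/mol at ωB97M-V/def2-TZVP: the reaction energy shifts by +6.2 kcal/mol. Over 512 counted steps of this class, the median shift is +8.1 kcal/mol, with eight of ten between +6.5 kcal/mol and +9.6 kcal/mol; among those counted, this step lies under that span. On a further step of the class, the reaction energy at ωB97M-V/def2-TZVP is estimated as the one at B3LYP-D3(BJ)/def2-SVP plus 8.1 kcal/mol, with a margin of 1.6 kcal/mol, that span's farthest reach from its median; it is the shift's spread that the margin measures: how near either level comes to the true value is another matter. This step by the rule: -35.2 kcal/mol plus 8.1 kcal/mol comes to -27.1 kcal/mol; the calculation at ωB97M-V/def2-TZVP has -29.0 kcal/mol, a gap of 1.9 kcal/mol, outside the margin.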